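Which bonds have to be made and broken, named by their atom labels, in `CC[C:7]#[N+:5][N-:2]C.COC[C:3](C)=[CH2:1]>>CC[C:7]1=[N:5][N:2](C)[CH2:1][C@:3]1(C)COC`?

The step drawn here, read from left to right, is a 1,3-dipolar cycloaddition of a nitrile imine to an alkene.

Two bonds form, C7-C3 and N2-C1. No bond is drawn as broken outright. C3-C1 drops to a single bond. C7-N5 is drawn triple on the left and double on the right.

What does each molecule bring to the new bonds? In the nitrile imine, the end atoms C7 and N2 are joined through N5. C7 carries an ethyl group, N5 has a formal positive charge, and N2 has a formal negative charge and carries a methyl group. In the alkene, the double bond joins C1, a terminal methylene carbon, to C3, which carries a methyl group and a methoxymethyl group.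

What does the product look like? Its ring has five atoms, in the order C7, N5, N2, C1, C3. N5 and N2 have no formal charge there. C3 is bonded to four carbons and is drawn as a stereocentre.

The geometries are those optimised in the gas phase, and a solvent model enters by single-point energies on them; every barrier here is an electronic energy at B3LYP-D3(BJ)/def2-SVP; each barrier stands above the separated molecules. In the gas phase this step's barrier is 3.7 kcal/mol; in a conductor-like polarizable continuum model of acetonitrile it is 5.4 kcal/mol: a change of +1.7 kcal/mol. In the class as counted, 217 steps, the same change of medium shifts the barrier by +2.2 kcal/mol in the median, and by +1.4 kcal/mol to +3.0 kcal/mol in eight of ten; this step belongs to those counted and lies within that span. When a further step of the class is taken up, to get the barrier in the conductor-like model of acetonitrile, add 2.2 kcal/mol to the one in the gas phase; the margin that goes with the estimate is 0.8 kcal/mol, the farthest that the span runs from its median; that margin is on the change of medium alone. This step's barrier by the rule is 3.7 kcal/mol plus 2.2 kcal/mol, which is 5.9 kcal/mol; the barrier computed in the conductor-like model of acetonitrile is 5.4 kcal/mol; the two lie 0.5 kcal/mol apart, inside the margin; without the 2.2 kcal/mol of the rule the gap is 1.7 kcal/mol.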